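Before any energy, what stands on the reacting atoms in `F[C:9](COC/[CH:4]=[CH:3]/[CH:8]=[CH2:2])=[CH2:7]>>F[C@@:9]12COC[C@@H:4]1[CH:3]=[CH:8][CH2:2][CH2:7]2`? C9 carries a fluorine and is joined by a double bond to C7, a methylene end. A chain of methylene, oxygen and methylene links C9 to C4. C4 shares a double bond with C3, C3 is singly bonded to C8, and C8 shares a double bond with C2, another methylene end.

The step drawn here, read from left to right, is an intramolecular Diels-Alder reaction.

Which bonds have to change? Two bonds form, C2-C7 and C4-C9. C2-C8, C3-C4 and C7-C9 each drop to a single bond, and C8-C3 rises to a double bond. The product holds a six-membered ring fused to a five-membered ring that contains the oxygen. The saddle point in the calculation has a cis ring fusion.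

How high should the climb be? The forecaster reasoned that the short tether would hold the reacting ends near each other. The forecaster thought the fluorine on C9 would be a weak perturbation of the alkene. It expected the fluorine to make the C4-C9 bond harder to close. The forecaster assumed the diene would have no special electronic bias. The forecaster concluded that the barrier should stand slightly above that of a tethered unactivated case.

And what should the whole step release? The forecaster reasoned that turning two pi bonds into two sigma bonds should release energy. It expected the change at the fluorine-bearing carbon to add a little. It expected the new fused ring and the quaternary centre to take some of that back.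

What terms does any number here need? The level is ωB97M-V/def2-TZVP//B3LYP-D3(BJ)/def2-SVP in the gas phase, the energies are given in electronic energy and a barrier is counted from the reactant at its lowest located minimum, unless something else is named. What, then, is the climb? The calculation arrives at a 25.2 kcal/mol barrier at ωB97M-V/def2-TZVP//B3LYP-D3(BJ)/def2-SVP in the gas phase, in electronic energy, above the reactant at its lowest located minimum. The blind forecast of 24.0 kcal/mol for the barrier in electronic energy above the reactant at its lowest located minimum at ωB97M-V/def2-TZVP//B3LYP-D3(BJ)/def2-SVP in the gas phase was 1.2 kcal/mol too low, which counts as a hit.

Can one figure stand for the saddle point? Fixed geometries allow a direct test: on the geometries optimised at B3LYP-D3(BJ)/def2-SVP, the saddle point's and those of the minima on both sides, the barrier in electronic energy above the reactant at its lowest located minimum in the gas phase comes to 21.1 kcal/mol at B3LYP-D3(BJ)/def2-SVP, 22.8 kcal/mol at B3LYP-D3(BJ)/def2-TZVP, 25.0 kcal/mol at M06-2X/def2-TZVP, 20.0 kcal/mol at PBE0-D3(BJ)/def2-TZVP and 25.2 kcal/mol at ωB97M-V/def2-TZVP. How far does each move from the level of the geometries themselves? From B3LYP-D3(BJ)/def2-SVP to B3LYP-D3(BJ)/def2-TZVP//B3LYP-D3(BJ)/def2-SVP the barrier, counted from the reactant at its lowest located minimum, rises by 1.7 kcal/mol; both barriers are in electronic energy in the gas phase. Next, from B3LYP-D3(BJ)/def2-SVP to M06-2X/def2-TZVP//B3LYP-D3(BJ)/def2-SVP the barrier, counted from the reactant at its lowest located minimum, rises by 3.9 kcal/mol; both barriers are in electronic energy in the gas phase. Then, from B3LYP-D3(BJ)/def2-SVP to PBE0-D3(BJ)/def2-TZVP//B3LYP-D3(BJ)/def2-SVP the barrier, counted from the reactant at its lowest located minimum, falls by 1.1 kcal/mol; both barriers are in electronic energy in the gas phase.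

What of a continuum around the molecule? At B3LYP-D3(BJ)/def2-SVP, in electronic energy, a conductor-like polarizable continuum model of toluene in place of the gas phase moves the barrier, counted from the reactant at its lowest located minimum, by 0.1 kcal/mol: the two values count as about the same. A second model gives a further check: at B3LYP-D3(BJ)/def2-SVP, in electronic energy, the SMD (solvation model based on density) continuum model of toluene in place of the gas phase moves the barrier, counted from the reactant at its lowest located minimum, by 0.3 kcal/mol: the two values count as about the same. A third follows: at B3LYP-D3(BJ)/def2-SVP, in electronic energy, a conductor-like polarizable continuum model of acetonitrile in place of the gas phase moves the barrier, counted from the reactant at its lowest located minimum, by 0.2 kcal/mol: the two values count as about the same. The fourth closes the series: at B3LYP-D3(BJ)/def2-SVP, in electronic energy, the SMD (solvation model based on density) continuum model of acetonitrile in place of the gas phase moves the barrier, counted from the reactant at its lowest located minimum, by 0.5 kcal/mol: the two values count as about the same.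

Where does the step lead? The path ends with a reaction energy of -45.5 kcal/mol at ωB97M-V/def2-TZVP//B3LYP-D3(BJ)/def2-SVP in the gas phase, in electronic energy, between the minima at the two ends of the path. The step shows a reaction energy of -41.6 kcal/mol at B3LYP-D3(BJ)/def2-SVP in the gas phase, in electronic energy, between the minima at the two ends of the path. The same step has a reaction energy of -41.8 kcal/mol at ωB97M-V/def2-TZVP//B3LYP-D3(BJ)/def2-SVP in the gas phase, in electronic energy, between the reactant and the product, each at its lowest located minimum. The blind forecast of -40.0 kcal/mol for the reaction energy in electronic energy between the reactant and the product, each at its lowest located minimum at ωB97M-V/def2-TZVP//B3LYP-D3(BJ)/def2-SVP in the gas phase was 1.8 kcal/mol too high, which counts as a hit.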